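At the reactant end of the path, before any bond has started to change, a single molecule stands: `c1ccc([C:10]2=[CH:2][C:3](=[O:8])[C:5](=[O:6])[N:4]2c2cccnc2)cc1`. The other end of the path holds two molecules, `c1ccc(/[C:10]([CH:2]=[C:3]=[O:8])=[N:4]\c2cccnc2)cc1` and `[C-:5]#[O+:6]`. The step drawn here, read from left to right, is a loss of carbon monoxide from a pyrrole-2,3-dione to an imidoylketene.

The reactant carries a ring of five atoms, which runs N4, C5, C3, C2, C10 and back to N4. C5 and C3 are neighbouring carbonyl carbons: C5 bears O6, C3 bears O8, and each oxygen is joined by a double bond. C2 and C10 share the ring's carbon-carbon double bond. Of these two, C2 bears one hydrogen and C10 bears a phenyl group. N4 is bonded to C5 and C10 and also carries a pyridine ring, attached through a carbon that is separated from the ring nitrogen by one further carbon. Neither carbonyl carbon bears any substituent beyond its oxygen and its two ring neighbours.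

Two bonds break, N4-C5 and C5-C3. Both end at C5, so C5 departs with O6 as carbon monoxide, and C5-O6 rises to the triple bond drawn in that small product. What remains of the ring is an open chain of N4, C10, C2 and C3, ending in O8. Along that chain the drawing shifts the double bonds: N4-C10 rises to a double bond, C2-C10 drops to a single bond, and C3-C2 rises to a double bond. C3, which held a single bond to C2 and a double bond to O8, now has double bonds to both, and this is the ketene end of the product. N4 keeps its pyridine ring, C10 keeps its phenyl group, and C2 keeps its hydrogen. The drawings fix which bonds change from one end of the path to the other. At the saddle point between those ends, how far have the two breaking bonds come, and where does that stand among steps of the same class?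

Counted from the minimum at the reactant end of the path, the energies are electronic, at B3LYP-D3(BJ)/def2-SVP in the gas phase; how far a bond has come is measured by the share made of its change in Wiberg bond order from end to end of the path. The barrier comes to 40.5 kcal/mol, the reaction energy to +32.5 kcal/mol. The saddle point in numbers: N4-C5 2.12 Å (bond order 0.29) and C5-C3 2.24 Å (bond order 0.26). The 227 steps of its class, computed alike, have a median of 74% for how far the two breaking bonds have come at the saddle point, and eight of ten lie between 71% and 77%; here it is 73% on the mean: this step lies inside that span. Halved at the median of their reaction energies, +38.0 kcal/mol, these steps show a median of 73% at the saddle points of the less uphill half and of 76% in the other half: in this class the bonds have come less far at the saddle points of the less uphill steps; this step is of the less uphill half. Its class beside two others computed alike, in the order of their median reaction energies; each gives that median and the median of how far the bonds have come at the saddle points: 61 steps of the kind a 1,3-dipolar cycloaddition of a nitrile sulfide to a nitrile: -51.8 kcal/mol, 19%; 227 steps of the kind a 1,3-dipolar cycloaddition of an azimine to an alkene: -29.2 kcal/mol, 38%; this step's own class, 227 steps: +38.0 kcal/mol, 74%. A next step of this step's class has 3 points to allow for around the class's median: eight of ten or more of its steps keep within that; less far the less uphill that next step is. On the same geometries the more reliable ωB97M-V/def2-TZVP gives this step a reaction energy of +24.3 kcal/mol. At ωB97M-V/def2-TZVP the median reaction energy for this step's class would be about +29 kcal/mol in place of +38.0 kcal/mol.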